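A: On seeing `C[CH:3](C)[N@@H+:7](C#N)[O-:9]` next to `C[CH:3](C)[O:9][NH:7]C#N`, the forecaster thought of an alkyl group hopping from nitrogen to the neighbouring oxygen. As drawn, C3 carries two methyl groups and is bonded to N7. N7 has a formal positive charge, a hydrogen and a cyano group, and O9 next to it has the formal negative charge.

B: And in the product the formal charges are gone. How did the reasoning go from there to a geometry?

A: The forecaster reasoned that N7 and O9 stay bonded to each other, so that the migrating carbon could not travel a long way. It expected C3 to bridge the two heteroatoms, partly bonded to each. Both partial bonds should then be stretched to a like extent, with the new one expected to be the slightly longer of the two.

B: What about the barrier?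

A: The forecaster argued that a carbon with two methyl groups could carry positive charge in the bridging arrangement. It thought that the cyano group would help the rest of the molecule take up negative charge. Both effects should ease the shift, in the forecaster's view. The forecaster judged that cutting the bond to nitrogen with the bond to oxygen only partly made would still cost energy.

B: And the position of the saddle point along the way?

A: The forecaster concluded that it would be central, since the two partial bonds were expected to be of like extent.

B: Then let us go to the optimised structures. Where does the bond to nitrogen begin?

A: The starting minimum has a C3-N7 distance of 1.56 Å at the reactant end of the path. At the saddle point the calculation finds a C3-N7 distance of 1.96 Å at the transition state. On this bond, the forecast of 2.02 Å for C3-N7 is 0.06 Å longer than the calculated value and counts as a hit.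

B: And the carbon-oxygen contact?

A: The same structure shows a C3-O9 distance of 2.08 Å, on its way to a C3-O9 distance of 1.44 Å at the product end of the path. The blind forecast of 2.08 Å for C3-O9 at the transition state is exactly the calculated value and counts as a hit.

B: Lengths are one thing. How high does the molecule have to go?

A: A convention to begin with: energies are given in electronic energy at ωB97M-V/def2-TZVP//B3LYP-D3(BJ)/def2-SVP in the gas phase, unless something else is named, and a barrier is counted from the minimum at the reactant end of the path. The other two functionals come before that one. On the geometry's own surface there is a barrier in electronic energy above the minimum at the reactant end of the path at B3LYP-D3(BJ)/def2-SVP in the gas phase that comes to 43.9 kcal/mol. A single point on it yields a barrier in electronic energy above the minimum at the reactant end of the path at M06-2X/def2-TZVP//B3LYP-D3(BJ)/def2-SVP in the gas phase that comes to 48.5 kcal/mol. The reference level has a barrier in electronic energy above the minimum at the reactant end of the path at ωB97M-V/def2-TZVP//B3LYP-D3(BJ)/def2-SVP in the gas phase that comes to 46.0 kcal/mol. For the height, the blind forecast of 27.0 kcal/mol for the barrier in electronic energy above the minimum at the reactant end of the path at ωB97M-V/def2-TZVP//B3LYP-D3(BJ)/def2-SVP in the gas phase lies 19.0 kcal/mol under the calculated value.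

B: What does the whole step return?

A: The computed balance is a -30.2 kcal/mol reaction energy in electronic energy between the minima at the two ends of the path at ωB97M-V/def2-TZVP//B3LYP-D3(BJ)/def2-SVP in the gas phase, and the path runs in one stage.

B: Now how the electrons are shared out at the top. Which measure is used?

A: For that, bond orders are Wiberg bond orders in the IAO basis and charges are IAO charges, at B3LYP-D3(BJ)/def2-SVP. The saddle point has C3-N7 with a bond order of 0.38 at the transition state and C3-O9 with a bond order of 0.23.

B: Set against each bond's whole change, how far is that?

A: By that count C3-N7 has made 54% of its change in bond order, and C3-O9 has made 18% of its change in bond order. In the mean, the two forming and breaking bonds have made 36% of their change in bond order on average.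

B: Do the charges move?

A: C3 goes from a charge of 0.01 e on C3 at the reactant end of the path to a charge of 0.18 e on C3 at the transition state. N7 goes from a charge of 0.16 e on N7 at the reactant end of the path to a charge of -0.11 e on N7 at the transition state. O9 goes from a charge of -0.64 e on O9 at the reactant end of the path to a charge of -0.60 e on O9 at the transition state.

B: That leaves the place of the saddle point on the path.

A: The blind forecast that the transition state would be central does not hold: the transition state is early.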